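`O=[C:1]=[C:7](Cl)Cl.CC(=O)N(C)C[C:4]#[CH:6]`

C7-C4 and C1-C6 have to be made, and I write the step down with those two bonds in view: `O=[C:1]=[C:7](Cl)Cl.CC(=O)N(C)C[C:4]#[CH:6]>>CC(=O)N(C)C[C:4]1=[CH:6][C:1](=O)[C:7]1(Cl)Cl`. I find no bond that has to break outright. C7-C1 is drawn double on the left and single on the right. C6-C4 is drawn triple on the left and double on the right. The step drawn here, read from left to right, is a [2+2] cycloaddition of a ketene with an alkyne to a cyclobutenone. Partner A is `O=[C:1]=[C:7](Cl)Cl`, which bears C1 and C7, and partner B is `[CH:6]#[C:4]CN(C)C(C)=O`, which bears C4 and C6.

Now I read the neighbours of the reacting atoms. C1 carries the oxygen. C7 carries both chlorines. C6 carries one hydrogen. C4 carries the methylene group bound to the amide nitrogen. No bond in the amide changes as drawn. The product holds a four-membered ring, and I note that every atom of it is carbon.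

That leaves me with four questions. Do the two new bonds grow at one pace? Which partner gives electrons? What does it cost to bend each partner into shape? How high is the barrier?

I take the pace question and go straight to the transition state. The optimised structure has C7-C4 at 2.88 Å and C1-C6 at 1.86 Å at the transition state. Lengths alone do not satisfy me, so I also want bond orders. Here by bond order is meant the Wiberg bond order in the IAO basis, by charge the IAO charge, at B3LYP-D3(BJ)/def2-SVP. At the transition state, C7-C4 is less advanced than C1-C6. I can put numbers on that: the saddle point carries a C7-C4 bond order of 0.07 at the transition state and a C1-C6 bond order of 0.43. C1-C6 stands at 42% of its change in bond order. What about the two old multiple bonds? There I read a C7-C1 bond order of 1.49 and a C6-C4 bond order of 2.41.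

Where on the path does this point lie? The transition state is early. What motion carries the system across? The saddle point has a single imaginary frequency of 311i cm-1. Of the stretching of the two forming bonds in the imaginary mode, C1-C6 makes up 97%.

Next I settle the electrons. Which partner gives them? Partner B has given up 0.29 e of charge at the transition state.

Now I turn to energies: unless something else is named, an energy here is a free energy (low modes after Grimme, 1 M) at ωB97X-D/def2-SVP on geometries from B3LYP-D3(BJ)/def2-SVP in the gas phase and a barrier is counted from the complex of the two partners. Which pairing of frontier orbitals lies closer? The gap from the HOMO of partner B to the LUMO of partner A at B3LYP-D3(BJ)/def2-SVP, 4.2 eV, is smaller than the gap from the HOMO of partner A to the LUMO of partner B at B3LYP-D3(BJ)/def2-SVP, 7.0 eV. What does the bending cost each partner? The electronic distortion energy of partner B at B3LYP-D3(BJ)/def2-SVP in the gas phase, 4.3 kcal/mol, is smaller than that of partner A, 21.9 kcal/mol. The two bent partners then meet with an electronic interaction energy of -20.6 kcal/mol between the two distorted partners at the transition state at B3LYP-D3(BJ)/def2-SVP in the gas phase.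

Only the height remains. The calculation gives a barrier that comes to 16.6 kcal/mol in free energy (low modes after Grimme, 1 M) above the complex of the two partners at ωB97X-D/def2-SVP//B3LYP-D3(BJ)/def2-SVP in the gas phase. And where does the step end? Its computed close is a reaction energy of -55.2 kcal/mol in free energy (low modes after Grimme, 1 M) between the minima at the two ends of the path at ωB97X-D/def2-SVP//B3LYP-D3(BJ)/def2-SVP in the gas phase.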